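`N/[N:8]=[C:9](\N)[O:2][CH2:4]O`

C4-N8 is the new bond you have to make. C4-O2 is the bond that breaks. Here is the reaction as drawn: `N/[N:8]=[C:9](\N)[O:2][CH2:4]O>>N[N:8]([C:9](N)=[O:2])[CH2:4]O`. The bonds that change in this step: a carbon-nitrogen bond forms, a carbon-oxygen bond breaks, a carbon-oxygen single bond becomes a double bond and a carbon-nitrogen double bond becomes a single bond; the members of its class, steps that start from one molecule, drawn from two public data sets and recomputed here, share this pattern. In the steps of one class the same bonds change and the same ones share an atom; the members have at most 9 non-hydrogen atoms.

What are you looking at in the reactant? It is a chain in which C4 is a methylene carbon carrying a hydroxyl group and bound to O2. O2 is bound in turn to C9, which also bears an amino group and a double bond to N8. N8 carries an amino group of its own. Which atom takes C4 from O2? N8 does. At C9, the bond C9-O2 rises to a double bond and C9-N8 drops to a single bond. What do the reacting atoms make at the saddle point? C4, N8, C9 and O2 form a ring of four atoms. And what do you have in the product? It is a urea: O2 is now a carbonyl oxygen bound to C9 alone, N8 now bears C4 as its new neighbour, and C4 now bears a nitrogen in place of an oxygen, next to its hydroxyl group.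

In this class one molecule passes through the saddle point; its barriers here are measured from the minimum at the reactant end of the path, at B3LYP-D3(BJ)/def2-SVP, gas phase, on that level's own geometries and harmonic frequencies. At absolute zero the vibrations still hold energy, the zero-point energy; its change up to the saddle point corrects the electronic barrier. A correction of -1.9 kcal/mol leads from this step's barrier of 40.0 kcal/mol in electronic energy to 38.1 kcal/mol with zero-point energy. -2.1 kcal/mol is the median correction over 46 of the class's steps, and -3.1 kcal/mol to -1.1 kcal/mol holds four in five of them; the step told here lies inside that range. On a further step of the class take 2.1 kcal/mol off the electronic barrier and keep a margin of 1.0 kcal/mol: that held in at least four of five counted steps. Applied here the rule yields 37.9 kcal/mol, the calculation 38.1 kcal/mol; that leaves 0.2 kcal/mol, which is inside the margin.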